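How large is the gap between this step's barrier from two kinds of calculation, and what do I allow for on a next step of this class?

Let us begin with the reaction as drawn and with the groups around its reacting atoms: `COC(=O)Oc1ccccc1[C:1]1=[CH:7][C:4](=[O:5])[C:9](=[O:8])[O:3]1>>COC(=O)Oc1ccccc1[C:1]([CH:7]=[C:4]=[O:5])=[O:3].[C-:9]#[O+:8]`. As drawn, from left to right, this step is a loss of carbon monoxide from a furan-2,3-dione to an alpha-oxoketene.

The reactant holds a five-membered ring with one oxygen in it. Read round the ring, the atoms are O3, C1, C7, C4 and C9, and C9 is bonded back to O3. C1 bears a benzene ring and stands in a double bond to C7, which bears one hydrogen. C4 carries O5 as a carbonyl oxygen, C9 carries O8 as a carbonyl oxygen too, and these two carbonyl carbons are bonded directly to each other. The benzene ring has a second substituent, on the carbon next to the one bonded to C1: a methyl carbonate group, attached through oxygen. None of its atoms bears a label.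

Now the changes. Two bonds break, O3-C9 and C9-C4. Both belong to the ring, so the ring opens, and C9 departs with O8 as carbon monoxide, in which C9-O8 is a triple bond. O3-C1 rises to a double bond: C1 is now a ketone carbon bearing the benzene ring. C7-C1 drops to a single bond. C4-C7 rises to a double bond, and C4 now has double bonds to both C7 and O5, the ketene unit of the open-chain product; C4-O5 is drawn as a double bond on both sides of the arrow.

Counted from the reactant at its lowest located minimum: electronic energies, gas phase, geometries from B3LYP-D3(BJ)/def2-SVP throughout. -0.9 kcal/mol: by so much this step's barrier moves from B3LYP/def2-SVP, 30.0 kcal/mol, to B3LYP-D3(BJ)/def2-SVP, 29.1 kcal/mol. The class's own record, 219 steps computed alike: a median move of -0.5 kcal/mol, eight of ten from -1.0 kcal/mol to -0.2 kcal/mol: this step lies inside that span. Between B3LYP/def2-SVP and B3LYP-D3(BJ)/def2-SVP the class's median move is small, -0.5 kcal/mol: on a next step of this class computed alike it is the allowance that counts: 0.5 kcal/mol around the barrier at B3LYP/def2-SVP with the median added, as in eight of ten or more of these steps. Tried on this step: 29.5 kcal/mol expected, 29.1 kcal/mol found at B3LYP-D3(BJ)/def2-SVP: off by 0.4 kcal/mol, inside the allowance.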